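`C[S:6]Cc1ccccc1Cl.C=C[CH2:8][Br:3]`

Let us look at what is on the board. S6 carries a methyl group and a benzyl group, and the ring of that benzyl group has a chlorine on the carbon next to the one bearing the side chain. C8 is a methylene carbon with Br3 on one side and a vinyl group on the other, so the double bond starts one atom away from C8. Here is the step we want to think through: `C[S:6]Cc1ccccc1Cl.C=C[CH2:8][Br:3]>>C=C[CH2:8][S@+:6](C)Cc1ccccc1Cl.[Br-:3]`. The step drawn here, read from left to right, is a bimolecular alkylation of a sulfide by an alkyl halide to a sulfonium salt. In the drawing, S6-C8 forms and C8-Br3 breaks, S6 ends up with three carbons and a positive charge, and Br3 leaves as bromide. The ring and its chlorine stay as they are on both sides of the arrow.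

Before any numbers, we weigh a blind forecast. The forecaster reasoned that the soft sulfur would attack C8 and displace bromide. It expected bond making and bond breaking to be coupled within a single transition state with no intermediate. The forecaster reasoned that the double bond next to C8 should stabilise partial positive charge there. The forecaster expected C8-Br3 to change ahead of S6-C8, because bromide should leave readily and that charge should be well supported. The forecaster argued that charge separation from neutral partners should put the saddle past the midpoint. It concluded that the transition state would be late, since the ion pair should lie above the neutral complex in electronic energy. The forecaster judged the height of the barrier from the sulfide attacking the bromide with help from the continuum.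

Now we go to the calculation. The level is B3LYP-D3(BJ)/ma-def2-SVP (with p functions on hydrogen) in a conductor-like polarizable continuum model of acetonitrile and the energies are given in electronic energy, unless something else is named; a barrier is counted from the complex of the two partners; the geometries were optimised in that medium too. By bond order is meant the Wiberg bond order in the IAO basis, by charge the IAO charge.

We put our eye on S6-C8 and C8-Br3. 3% into the stretch of the path in which the bonds change, the electronic energy at B3LYP-D3(BJ)/ma-def2-SVP (with p functions on hydrogen) in a conductor-like polarizable continuum model of acetonitrile stands at 2.8 kcal/mol above the complex of the two partners; S6-C8 is 3.13 Å long (bond order 0.03), C8-Br3 is 2.12 Å long (0.84).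

Where does the transition state lie? The transition state comes at 48% of the stretch of the path in which the bonds change. How high is it? The calculation arrives at a barrier in electronic energy above the complex of the two partners at ωB97M-V/def2-TZVP//B3LYP-D3(BJ)/ma-def2-SVP (with p functions on hydrogen) in a conductor-like polarizable continuum model of acetonitrile that comes to 18.2 kcal/mol. The path itself has a barrier in electronic energy above the complex of the two partners at B3LYP-D3(BJ)/ma-def2-SVP (with p functions on hydrogen) in a conductor-like polarizable continuum model of acetonitrile that comes to 9.9 kcal/mol. The blind forecast of 20.0 kcal/mol for the barrier in electronic energy above the complex of the two partners at B3LYP-D3(BJ)/ma-def2-SVP (with p functions on hydrogen) in a conductor-like polarizable continuum model of acetonitrile was 10.1 kcal/mol too high. On the place of the saddle, the blind forecast that the transition state would be late does not hold: the two forming and breaking bonds have made 47% of their change in bond order at the transition state, on average: by that measure (under 40% early, over 60% late) it is central; where it lies on the way, in per cent of the stretch, is another measure.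

We return to S6-C8 and C8-Br3. 50% into the stretch of the path in which the bonds change, the electronic energy at B3LYP-D3(BJ)/ma-def2-SVP (with p functions on hydrogen) in a conductor-like polarizable continuum model of acetonitrile stands at 9.9 kcal/mol above the complex of the two partners; S6-C8 is 2.61 Å long (bond order 0.31), C8-Br3 is 2.66 Å long (0.35). At 50% of that stretch the path is not yet at its end: the energy there lies 18.8 kcal/mol above the minimum at the product end of the path. The path as a whole has a -8.9 kcal/mol reaction energy in electronic energy between the minima at the two ends of the path at B3LYP-D3(BJ)/ma-def2-SVP (with p functions on hydrogen) in a conductor-like polarizable continuum model of acetonitrile. At this level, the forecaster's guess that the ion pair would lie above the neutral complex does not hold.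

How do S6-C8 and C8-Br3 stand in sequence? The blind forecast that C8-Br3 would change before S6-C8 along the path has the numbers leaning in its favour: the bond orders put C8-Br3 ahead, though not by enough on every measure for a firm call. And for the shape of the path, the forecast that the path would run in one stage holds: along the path the bonds change in one stage.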